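`C/[N:3]=[N+:9](\C)[N-:7]C(=O)C(F)(F)F.FC(F)(F)[C:4]#[C:8]C(F)(F)F>>C[N:3]1[N:9](C)[N:7](C(=O)C(F)(F)F)[C:8](C(F)(F)F)=[C:4]1C(F)(F)F`

`C/[N:3]=[N+:9](\C)[N-:7]C.FC(F)(F)[C:4]#[C:8]C(F)(F)F>>C[N:3]1[N:9](C)[N:7](C)[C:8](C(F)(F)F)=[C:4]1C(F)(F)F`

The pair shown is made of two reactions of a single class: from left to right as drawn, a 1,3-dipolar cycloaddition of an azimine to an alkyne each time.

Same in both: the alkyne on the left-hand side, with its C4-C8 triple bond and one trifluoromethyl group on each of those two carbons, and the azimine chain N3, N9, N7, with a methyl group on N3 and another on N9. As drawn, N3 is double-bonded to N9, N9 carries the formal plus charge and N7 the formal minus charge. The right-hand side of each reaction is one neutral molecule, a five-membered ring running N3, N9, N7, C8, C4 and back to N3. Two bonds form, in both members: N3-C4 and N7-C8. None is gone from the drawing. N3-N9 drops to a single bond, and C4-C8 is a double bond in the ring.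

The one changed group sits on N7. In the trifluoroacetyl member N7 carries a carbonyl carbon, which holds the oxygen and a trifluoromethyl group. In the methyl member N7 carries a methyl group. N7 is an atom whose bonds change, with the new N7-C8 bond, so the group stands directly on such an atom on each side: on the minus-charged end of the chain at left, on the ring nitrogen between N9 and C8 at right. The trifluoromethyl group of the trifluoroacetyl member is one atom removed from N7, on the carbonyl carbon.

A reaction energy is, for both members, the difference between the separate, relaxed molecules of the two sides, left-hand side subtracted from right-hand side; lower means more negative or less positive, and a lower member is named only where the two differ by more than 1.0 kcal/mol; reactants and products keep the structures optimised at B3LYP-D3(BJ)/def2-SVP, at whichever level their energy is computed; the four reaction energies are electronic energies, computed for the gas phase.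

At B3LYP-D3(BJ)/def2-SVP the reaction energy of the trifluoroacetyl member is -68.9 kcal/mol and that of the methyl member -63.5 kcal/mol; the two differ by 5.4 kcal/mol, with the trifluoroacetyl member the lower.

At ωB97M-V/def2-TZVP the trifluoroacetyl member shows a reaction energy of -65.8 kcal/mol, the methyl member one of -62.4 kcal/mol, so that the trifluoroacetyl member lies 3.4 kcal/mol lower.

Run the methyl member's reaction forwards and the trifluoroacetyl member's backwards, on paper: the energy of that exchange is the methyl member's reaction energy less the trifluoroacetyl member's.

The shifts from B3LYP-D3(BJ)/def2-SVP to ωB97M-V/def2-TZVP are +3.1 kcal/mol (the trifluoroacetyl member) and +1.1 kcal/mol (the methyl member); with its sign, the difference is +5.4 kcal/mol before and +3.4 kcal/mol after the change, 2.0 kcal/mol apart.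

In this class, where 570 pairs of 377 reactions are counted, the median sizes are 1.6 kcal/mol for the shift of a reaction energy and 1.1 kcal/mol for the change of a difference; in eight pairs out of ten the change stays at 2.0 kcal/mol or less; for the 447 pairs that can be ranked at B3LYP-D3(BJ)/def2-SVP, the ranking at ωB97M-V/def2-TZVP is the same in 417, reversed in 1 and too close to call in 29; this pair was itself counted.

If a further pair from the class is to be judged, no correction is applied: the difference at B3LYP-D3(BJ)/def2-SVP is taken over at ωB97M-V/def2-TZVP, and eight times out of ten that misses by 2.0 kcal/mol or less; of the 447 ranked pairs the ranking survives in 417; one reaction energy alone shifts by 1.6 kcal/mol in the median, more than the 1.1 kcal/mol of a difference but short of double; whether either level is right in itself, these counts do not say.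

This pair's own difference changes by 2.0 kcal/mol between the two settings, within the rule's 2.0 kcal/mol; at B3LYP-D3(BJ)/def2-SVP as at ωB97M-V/def2-TZVP, the lower reaction energy belongs to the trifluoroacetyl member.

How often such an estimate holds was counted on some computed cases of the class; for further cases it may hold less often.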